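Before anything moves on the board, we look at what sits on the reacting atoms of `C1C[C:1](=[CH2:2])[C:7]1=[CH2:9].O=C[C:8]#[C:6]c1ccccc1>>O=C[C:8]1=[C:6](c2ccccc2)[CH2:2][C:1]2=[C:7](CC2)[CH2:9]1`. C2 and C9 are methylene ends. C2 hangs on C1 and C9 hangs on C7, and C1 and C7 are bonded to each other inside a four-membered ring. C8 carries the aldehyde group and C6 carries the phenyl group, and a triple bond joins these two carbons. Comparing the two sides, we see the new bonds C9-C8 and C2-C6, and a six-membered ring closes. C7-C1 rises to a double bond, C9-C7 drops to a single bond, C1-C2 drops to a single bond, and C8-C6 drops to a double bond.

The step drawn here, read from left to right, is a Diels-Alder reaction with an alkyne as the dienophile. Turning an acyl group about its bond to the alkyne carbon can give more than one saddle point, and only one of them is given here, so its barrier is not shown to be the lowest; a check of eight reactions of amide, aldehyde, trifluoromethyl ketone and diester alkynes (b3lyp-d3bj with def2-svp, up to five starts each) found two to four, the two lowest about the same in height on six, close on two.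

What height should we look for? The forecaster reasoned that the ring locks the diene in the arrangement the cyclic transition state needs. It reasoned that no conformational penalty should be paid. The forecaster thought the aldehyde group would lower the empty orbital of the alkyne. It expected this pairing of an electron-rich diene and an electron-poor alkyne to have a barrier below that of an unactivated pair. It also judged alkynes somewhat stiffer than alkenes.

For the overall energy, the forecaster argued that trading two pi bonds for two sigma bonds should release a great deal, and that the step from alkyne to alkene should add to it. It expected a cost from the new double bond inside the four-membered ring. It also expected a cost from the conjugation lost at the triple bond.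

Now the energies. What follows is electronic energy at ωB97M-V/def2-TZVP on geometries from B3LYP-D3(BJ)/def2-SVP in the gas phase, with each barrier counted from the separated molecules, wherever nothing else is named. The calculation finds a 20.4 kcal/mol barrier above the separated molecules, in electronic energy at ωB97M-V/def2-TZVP//B3LYP-D3(BJ)/def2-SVP in the gas phase. Turning to the barrier: the blind forecast of 17.0 kcal/mol for the barrier in electronic energy above the separated molecules at ωB97M-V/def2-TZVP//B3LYP-D3(BJ)/def2-SVP in the gas phase proved 3.4 kcal/mol too low.

We go on to zero-point energy. Zero-point energy is the vibrational energy that a molecule keeps even at absolute zero. Including it, we arrive at a 21.5 kcal/mol barrier above the separated molecules, in electronic energy with zero-point energy at ωB97M-V/def2-TZVP//B3LYP-D3(BJ)/def2-SVP in the gas phase.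

Enthalpy comes next, with a 21.1 kcal/mol barrier above the separated molecules, in enthalpy at ωB97M-V/def2-TZVP//B3LYP-D3(BJ)/def2-SVP in the gas phase. Going from electronic energy to enthalpy at B3LYP-D3(BJ)/def2-SVP in the gas phase moves the barrier, counted from the separated molecules, by 0.7 kcal/mol: the two values count as about the same.

For free energy we write down a 34.1 kcal/mol barrier above the separated molecules, in free energy (harmonic, 1 atm) at ωB97M-V/def2-TZVP//B3LYP-D3(BJ)/def2-SVP in the gas phase. Going from electronic energy to free energy (harmonic, 1 atm) at B3LYP-D3(BJ)/def2-SVP in the gas phase raises the barrier, counted from the separated molecules, by 13.7 kcal/mol. Treating the low modes differently, we reach a 35.0 kcal/mol barrier above the separated molecules, in free energy (low modes after Grimme, 1 atm) at ωB97M-V/def2-TZVP//B3LYP-D3(BJ)/def2-SVP in the gas phase.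

The standard state is the last term on our list, and here we have a 32.2 kcal/mol barrier above the separated molecules, in free energy (harmonic, 1 M) at ωB97M-V/def2-TZVP//B3LYP-D3(BJ)/def2-SVP in the gas phase. With the low modes treated as before, the board shows a 33.1 kcal/mol barrier above the separated molecules, in free energy (low modes after Grimme, 1 M) at ωB97M-V/def2-TZVP//B3LYP-D3(BJ)/def2-SVP in the gas phase.

So far every count starts from the separated molecules. The two partners also form a complex, and we can start there. From that zero the calculation has a 26.6 kcal/mol barrier above the complex of the two partners, in electronic energy at ωB97M-V/def2-TZVP//B3LYP-D3(BJ)/def2-SVP in the gas phase. In free energy we note a 28.9 kcal/mol barrier above the complex of the two partners, in free energy (harmonic, 1 atm) at ωB97M-V/def2-TZVP//B3LYP-D3(BJ)/def2-SVP in the gas phase.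

How far apart do the two zeros lie? Counted from the complex of the two partners the barrier in electronic energy at B3LYP-D3(BJ)/def2-SVP in the gas phase is 8.1 kcal/mol higher than counted from the separated molecules. Keep basis-set superposition in mind: with a double-zeta basis, partners that sit close use each other's basis functions, so the complex and the saddle point both come out a few kcal/mol too low relative to the separated molecules.

Where does the step lead? The path ends at a reaction energy of -51.9 kcal/mol between the minima at the two ends of the path, in electronic energy at ωB97M-V/def2-TZVP//B3LYP-D3(BJ)/def2-SVP in the gas phase. The geometry method gives a reaction energy of -49.7 kcal/mol between the minima at the two ends of the path, in electronic energy at B3LYP-D3(BJ)/def2-SVP in the gas phase. The full molecules show a reaction energy of -63.3 kcal/mol between the separate, relaxed molecules of the two sides, in electronic energy at ωB97M-V/def2-TZVP//B3LYP-D3(BJ)/def2-SVP in the gas phase. The blind forecast of -50.0 kcal/mol for the reaction energy in electronic energy between the separate, relaxed molecules of the two sides at ωB97M-V/def2-TZVP//B3LYP-D3(BJ)/def2-SVP in the gas phase proved 13.3 kcal/mol too high.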